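Which bonds does the step `C[Si](C)(C)/[CH:9]=[CH:2]\[CH:3]=[CH2:8].[CH2:6]=[O:7]>>C[Si](C)(C)[C@@H:9]1[CH:2]=[CH:3][CH2:8][CH2:6][O:7]1` make and lose, and what margin belongs on a further step of its class?

Two bonds have to be made, C8-C6 and C9-O7. C2-C9 drops to a single bond, C8-C3 drops to a single bond, and C6-O7 drops to a single bond, while C3-C2 rises to a double bond. As drawn, from left to right, this step is a hetero-Diels-Alder reaction of a diene with a heterodienophile. On the left stand two molecules. The diene is a chain of four carbons, C9, C2, C3 and C8, in which C8 is a methylene end and C9 carries one hydrogen and a trimethylsilyl group. Across the double bond between C9 and C2, the silicon and C3 are drawn cis. The heterodienophile is formaldehyde, whose carbon C6 carries two hydrogens and is double-bonded to O7. On the right stands one molecule, a dihydropyran: a six-membered ring of five carbons and one oxygen, with one carbon-carbon double bond. In it, O7 is bonded to both C6 and C9, and C8 and C6 are neighbouring methylene groups. C9 bears hydrogen, silicon, O7 and C2, four different substituents, and the product is drawn with one configuration at this stereocentre.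

All energies are electronic energies in the gas phase; only the level of the energy changes: the geometries are those of B3LYP-D3(BJ)/def2-SVP; reaction energies are differences between the separate, relaxed molecules of the two sides. This step's reaction energy reads -31.3 kcal/mol at B3LYP-D3(BJ)/def2-SVP and -24.2 kcal/mol at B3LYP-D3(BJ)/def2-TZVP, a shift of +7.1 kcal/mol. Within the class, over 648 counted steps, the median shift is +6.6 kcal/mol and eight of ten fall between +4.2 kcal/mol and +7.8 kcal/mol; among those counted, this step lies inside that span. With a further step of this class in hand, the reaction energy at B3LYP-D3(BJ)/def2-TZVP is estimated as the one at B3LYP-D3(BJ)/def2-SVP plus 6.6 kcal/mol, allowing 2.4 kcal/mol, that span's farthest reach from its median; it is the shift's spread that the margin measures: how near either level comes to the true value is another matter. This step by the rule: -31.3 kcal/mol plus 6.6 kcal/mol comes to -24.7 kcal/mol; the value computed at B3LYP-D3(BJ)/def2-TZVP is -24.2 kcal/mol; the difference, 0.5 kcal/mol, is inside the margin. For steps of this kind the more reliable ωB97M-V/def2-TZVP puts the reaction energy about 8 kcal/mol lower than B3LYP-D3(BJ)/def2-TZVP does, which would make it about -32 kcal/mol for this step.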